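`[H]/[N:9]=[N:6]/[CH:2](C)[CH3:5].C[OH:7]`

Notes to self on the methanol plus diazene step. The forecaster thought first of a methyl group shifting from a saturated carbon to the neighbouring nitrogen. It reasoned that such a shift in a neutral closed-shell molecule has no good orbital support. The forecaster argued that an unactivated carbon-carbon single bond would cost a great deal to break before the new bonds pay anything back. It reasoned that C2 should take on cationic character as the methyl group leaves, and, mistakenly, that only the remaining methyl group and the approaching oxygen would steady it, when the lone pair of the attached N6 can do so too. On the barrier the forecaster concluded that the value should lie far above ordinary thermal chemistry.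

For the geometry, the forecaster pictured the migrating methyl group bridging C2 and N6, and it expected C5-N6 to be still long at the saddle point. The forecaster judged the proton transfer to be the easy part. It reasoned that N9 would become basic only once N6 had begun to accept the methyl group. H7 was therefore expected to sit mostly on O7, with O7-H7 only somewhat stretched. With the methyl group partly shifted and the other changes less developed, the forecaster expected a central transition state.

Now the structures as drawn, so I can find the atoms again. The reactants are `[H]/[N:9]=[N:6]/[CH:2](C)[CH3:5]` and `C[OH:7]`, and the single product is `C[O:7][CH:2](C)[N:6]([NH2:9])[CH3:5]`. In the reactant C2 carries the methyl carbon C5 and is bonded to N6, which is double-bonded to N9. Between reactants and product, N9-H7, C2-O7 and C5-N6 form, while O7-H7 and C2-C5 break. N6-N9 drops to a single bond. The reacting atoms make a ring of six at the saddle point.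

The energies are electronic energies at B3LYP-D3/TZVP in the gas phase, each side as the set optimised it, each molecule on its own: the energies and the saddle point come from the RGD1 data set, which assigned the saddle point to this reaction with a trained classifier and reports no path followed from it at a DFT level. Ours are the bond orders (Wiberg, IAO basis) and the IAO charges, at B3LYP-D3(BJ)/def2-SVP on the set's geometries.

The migrating methyl group comes up for inspection at once. The optimised saddle point has C5-N6 at 2.01 Å at the transition state and C2-C5 at 2.02 Å. On the new bond to nitrogen: the forecast of 1.95 Å for C5-N6 is 0.06 Å shorter than the calculated value and counts as a hit. The bond orders that go with these two contacts are a C5-N6 bond order of 0.42 and a C2-C5 bond order of 0.37. As shares of the change, C5-N6 stands at 40% of its change in bond order, and C2-C5 stands at 63% of its change in bond order.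

Next the proton. In the same structure I find O7-H7 at 1.60 Å and N9-H7 at 1.08 Å. The forecast of 1.05 Å for O7-H7 is 0.55 Å shorter than the calculated value. Expressed as shares, O7-H7 stands at 78% of its change in bond order, and N9-H7 stands at 77% of its change in bond order.

The oxygen contact is the remaining one, with C2-O7 at 2.14 Å and a C2-O7 bond order of 0.30. Here C2-O7 stands at 32% of its change in bond order. Set against the proton, at the transition state, C2-O7 is less advanced than O7-H7. The nitrogen-nitrogen link shows an N6-N9 bond order of 1.34 at the transition state.

How far along is the whole set? Over all five, the several forming and breaking bonds have made 58% of their change in bond order on average, and the calculation also reports a synchronicity of 0.81 at the transition state. As to where the saddle point lies, the blind forecast that the transition state would be central holds: the saddle point is central.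

Energies to finish. The step has a reaction energy that comes to -11.9 kcal/mol. Going back costs a reverse barrier of 84.8 kcal/mol above the product. In the forward direction the computed result is a barrier above the separate reactants that comes to 72.9 kcal/mol. For that height, the blind forecast of 85.0 kcal/mol for the barrier lies 12.1 kcal/mol over the calculated value.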